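The two reactants are `C=[C:9]=[N:1][C:4](O)=[CH2:8]` and methane, `[CH4:7]`. In the first, C9 is the middle carbon of a cumulated unit: it carries a terminal methylene group on one side and is doubly bonded to N1 on the other. N1 is singly bonded to C4, and C4 bears a hydroxyl group and a double bond to the methylene carbon C8. Methane offers only C7 and its hydrogens, one of which is H7. The product is a single molecule, `C=[C:9](/[N:1]=[C:4](/O)[CH3:8])[CH3:7]`. Setting the two sides next to each other gives the list of changes. C7-H7 breaks. C8-H7 forms, which turns the methylene carbon into a methyl group. C7-C9 forms, which places a methyl group on the former cumulene carbon. Within the chain, C9-N1 drops to a single bond, C4-N1 rises to a double bond, and C8-C4 drops to a single bond. The reacting atoms C7, H7, C8, C4, N1 and C9 close a ring of six atoms at the transition state.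

From the structures alone, the forecaster reasoned that methane would be a poor partner for such a transfer. It reasoned that the bond from carbon to hydrogen in methane is strong and unpolarised, and that nothing on C7 could stabilise partial charge or radical character there. The forecaster thought that methane would also have to pay for distortion at its carbon while the new carbon-carbon bond begins to form, so a high barrier was expected. The forecaster expected the hydrogen transfer to be the more advanced part of the change at the saddle point. The breaking bond to hydrogen should therefore be clearly stretched, while the forming carbon-carbon bond was expected to remain long.

How long are the three forming and breaking bonds at the saddle point? The calculation gives C8-H7 at 1.44 Å and C7-C9 at 2.19 Å and C7-H7 at 1.36 Å at the transition state. For the carbon-carbon contact, the forecast of 2.20 Å for C7-C9 came out 0.01 Å too long, which counts as a hit. For the bond that methane gives up, the forecast of 1.35 Å for C7-H7 came out 0.01 Å too short, which counts as a hit.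

Lengths of different kinds of bond are hard to set against each other, and bond orders offer a common scale. Here charges are IAO charges and bond orders are Wiberg bond orders in the IAO basis, at B3LYP-D3(BJ)/def2-SVP on the data set's geometries. On how far each bond has come, the calculation gives this: C7-H7 has made 51% of its change in bond order at the transition state, C8-H7 has made 44% of its change in bond order, and C7-C9 has made 39% of its change in bond order. On the two bonds of C7: the blind forecast that C7-H7 would be further along than C7-C9 at the transition state has the numbers leaning in its favour: they put C7-H7 ahead, though not by enough on every measure for a firm call. For the two forming bonds, the bond order of C8-H7 at the transition state, 0.41, and that of C7-C9, 0.39, are about the same. The chain between C9 and C8 has shifted as well, and the calculation finds C9-N1 with a bond order of 1.54 at the transition state, C4-N1 with a bond order of 1.34 and C8-C4 with a bond order of 1.33. Over the whole set, the three forming and breaking bonds have made 44% of their change in bond order on average, and this is a central transition state.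

What remains is the height of the saddle point and the position of the two sides. In what comes next, energies are given in electronic energy at B3LYP-D3/TZVP in the gas phase, unless something else is named, and a barrier is counted from the separate reactants, each as the data set optimised it on its own. The energies are the RGD1 data set's own, at B3LYP-D3/TZVP; the set assigned the saddle point to this reaction with a trained classifier and reports no path followed from it at a DFT level; bond orders and charges are ours, at B3LYP-D3(BJ)/def2-SVP on the data set's geometries. The calculation gives a barrier of 47.7 kcal/mol in electronic energy at B3LYP-D3/TZVP in the gas phase (above the separate reactants, each as the data set optimised it on its own). On that height, the blind forecast of 55.0 kcal/mol for the barrier in electronic energy at B3LYP-D3/TZVP in the gas phase (above the separate reactants, each as the data set optimised it on its own) came out 7.3 kcal/mol too high. Between the two sides the calculation gives a reaction energy of -29.9 kcal/mol in electronic energy at B3LYP-D3/TZVP in the gas phase (between the molecules of the two sides, each as the data set optimised it on its own). For the way back, the calculation gives a reverse barrier of 77.6 kcal/mol in electronic energy at B3LYP-D3/TZVP in the gas phase (above the product as the data set optimised it on its own).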